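Four bonds concern us in `Br[c:5]1nc[cH:3][n:2][n:6]1.Clc1ccccc1C[C:1]#[CH:4]>>Clc1ccccc1C[c:1]1[cH:3]cn[c:5](Br)[cH:4]1.[N:2]#[N:6]`: C5-C4 and C3-C1 form, while C5-N6 and N2-C3 break. Let us walk along the drawing with those labels in hand. On the left stands a six-membered ring with three nitrogens, and N2 and N6 are bonded to each other. C5 stands between N6 and a third nitrogen, which has no label, and it carries the bromine. C3 carries a hydrogen and is bonded to N2. The partner is a terminal alkyne: C4 carries a hydrogen, and C1 carries a methylene group that leads to a benzene ring with a chlorine on it.

Now we count atoms. Four atoms of the old ring stay in the new one: C3, C5, the unlabelled nitrogen and one unlabelled carbon. The alkyne brings in two more, C1 and C4, and these take the places of N2 and N6. Those two nitrogens leave as dinitrogen. On the right we have a six-membered ring with one nitrogen, the bromine still on C5 and the methylene group on C1.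

We locate the saddle point and the minima on both sides at B3LYP-D3(BJ)/def2-SVP, and every further level is a single point on those geometries. As drawn, from left to right, this step is a Diels-Alder reaction of a triazine or pyridazine with an alkyne in which dinitrogen leaves in the same kinetic step. From the saddle point the path followed at this level leads down to the aromatic ring and dinitrogen and passes the bicyclic adduct's geometry without stopping at a minimum.

So three questions go up on the board. How high is the barrier at the level of the geometry? What does each of the other levels give for these same structures? And what shift separates each of those numbers from the first one?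

Unless something else is named, an energy here is an electronic energy at B3LYP-D3(BJ)/def2-SVP in the gas phase and a barrier is counted from the separated molecules. For this step the calculation finds an 18.0 kcal/mol barrier above the separated molecules, in electronic energy at B3LYP-D3(BJ)/def2-SVP in the gas phase. We now keep the structures and turn to the other levels, one column each on the board. The first column holds a 19.6 kcal/mol barrier above the separated molecules, in electronic energy at M06-2X/6-31G(d)//B3LYP-D3(BJ)/def2-SVP in the gas phase. Beside it we write a 23.5 kcal/mol barrier above the separated molecules, in electronic energy at M06-2X/def2-TZVP//B3LYP-D3(BJ)/def2-SVP in the gas phase. The third column holds a 25.3 kcal/mol barrier above the separated molecules, in electronic energy at ωB97X-D/def2-TZVP//B3LYP-D3(BJ)/def2-SVP in the gas phase.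

Now the two ends of the path: the new ring and dinitrogen, set against the two starting molecules. The calculation puts the step at a reaction energy of -103.3 kcal/mol between the separate, relaxed molecules of the two sides, in electronic energy at B3LYP-D3(BJ)/def2-SVP in the gas phase. Under the first column we enter a reaction energy of -104.5 kcal/mol between the separate, relaxed molecules of the two sides, in electronic energy at M06-2X/6-31G(d)//B3LYP-D3(BJ)/def2-SVP in the gas phase. Under the second comes a reaction energy of -103.1 kcal/mol between the separate, relaxed molecules of the two sides, in electronic energy at M06-2X/def2-TZVP//B3LYP-D3(BJ)/def2-SVP in the gas phase. Under the third stands a reaction energy of -104.2 kcal/mol between the separate, relaxed molecules of the two sides, in electronic energy at ωB97X-D/def2-TZVP//B3LYP-D3(BJ)/def2-SVP in the gas phase.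

That leaves the third question, and we return to the barriers, column by column. In the first column, set against B3LYP-D3(BJ)/def2-SVP, M06-2X/6-31G(d)//B3LYP-D3(BJ)/def2-SVP raises the barrier, counted from the separated molecules, by 1.6 kcal/mol; both barriers are in electronic energy in the gas phase. In the second, set against B3LYP-D3(BJ)/def2-SVP, M06-2X/def2-TZVP//B3LYP-D3(BJ)/def2-SVP raises the barrier, counted from the separated molecules, by 5.5 kcal/mol; both barriers are in electronic energy in the gas phase. In the third, set against B3LYP-D3(BJ)/def2-SVP, ωB97X-D/def2-TZVP//B3LYP-D3(BJ)/def2-SVP raises the barrier, counted from the separated molecules, by 7.3 kcal/mol; both barriers are in electronic energy in the gas phase.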